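The starting structure is `CC(=O)c1ccc([CH2:9]/[CH:3]=[CH:5]\[CH:4]=[CH2:1])cc1`. C9 is the tetrahedral carbon of the chain: it bears the hydrogen H9, a benzene ring with an acetyl group para to the point of attachment, and the alkenyl carbon C3. The chain contains the C3-C5 double bond, the single bond C5-C4 and the C4-C1 double bond, and C1 is its methylene carbon. C9 and C4 stand cis across C3-C5.

Two reactions start from this molecule. One is the outward one-five shift to EZ-alkenes, `CC(=O)c1ccc([CH2:9]/[CH:3]=[CH:5]\[CH:4]=[CH2:1])cc1>>CC(=O)c1ccc(/[CH:9]=[CH:3]/[CH:5]=[CH:4]\[CH3:1])cc1`, and the other is the inward one-five shift to ZZ-alkenes, `CC(=O)c1ccc([CH2:9]/[CH:3]=[CH:5]\[CH:4]=[CH2:1])cc1>>CC(=O)c1ccc(/[CH:9]=[CH:3]\[CH:5]=[CH:4]/[CH3:1])cc1`. On each path H9-C9 breaks and H9-C1 forms, and the methylene end becomes a methyl group. On each path C9-C3 rises to a double bond and C5-C4 rises to a double bond, while C3-C5 drops to a single bond and C4-C1 drops to a single bond. The same bonds change on the two paths, and the products tell them apart. The outward path ends in `[CH3:1]/[CH:4]=[CH:5]\[CH:3]=[CH:9]\c1ccc(C(C)=O)cc1`, where the ring and C5 stand trans across C9-C3. The inward path ends in `[CH3:1]/[CH:4]=[CH:5]\[CH:3]=[CH:9]/c1ccc(C(C)=O)cc1`, where they stand cis. Across C5-C4 both products have C3 and C1 cis.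

The forecaster reasoned that the paths would differ in how the aryl ring would be oriented as C9 changes its geometry. The forecaster reasoned that on the inward path the ring would point into the cyclic array and lie close to the hydrogen on C4 and the methylene hydrogens on C1. The forecaster thought that this closeness would bring no compensation, and it argued that conjugation of the ring with C9 would be alike in either orientation. The forecaster judged that the remote acetyl group would change the electron demand of the ring equally on both paths. The forecaster expected that the outward transition state would have the ring in open space and would also lean toward the trans product. The forecaster expected that the outward path would have the lower barrier, and it guessed a definite size for the gap.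

Unless something else is named, an energy here is an electronic energy at ωB97M-V/def2-TZVP on geometries from B3LYP-D3(BJ)/def2-SVP in the gas phase and a barrier is counted from the reactant at its lowest located minimum. On the order of the two barriers, the blind forecast that the outward one-five shift to EZ-alkenes path would have the lower barrier holds: the barrier in electronic energy above the reactant at its lowest located minimum at ωB97M-V/def2-TZVP//B3LYP-D3(BJ)/def2-SVP in the gas phase on the inward one-five shift to ZZ-alkenes path, 37.7 kcal/mol, is higher than that on the outward one-five shift to EZ-alkenes path, 35.3 kcal/mol. The blind forecast of 4.0 kcal/mol for the gap by which the outward one-five shift to EZ-alkenes path would lie below the other, both barriers taken in electronic energy above the reactant at its lowest located minimum at ωB97M-V/def2-TZVP//B3LYP-D3(BJ)/def2-SVP in the gas phase, came out 1.6 kcal/mol too large, which counts as a hit.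

Stated as a gap between the two saddle points, the barrier in electronic energy above the reactant at its lowest located minimum at ωB97M-V/def2-TZVP//B3LYP-D3(BJ)/def2-SVP in the gas phase of the outward one-five shift to EZ-alkenes path lies 2.4 kcal/mol below that of the inward one-five shift to ZZ-alkenes path. On these barriers, the outward one-five shift to EZ-alkenes path is favoured over the inward one-five shift to ZZ-alkenes path, of the paths computed.

The question now is how H9 stands between C9 and C1 at each saddle point. By bond order is meant the Wiberg bond order in the IAO basis, at B3LYP-D3(BJ)/def2-SVP. For the position on each path, the transition state is central in both paths. At the transition state of the outward one-five shift to EZ-alkenes path, H9-C9 and H9-C1 are about equally far along, and H9-C9 and H9-C1 are about equally far along at the transition state of the inward one-five shift to ZZ-alkenes path. Across the two saddle points, the two paths are about the same in the mean share of their change in bond order that the two forming and breaking bonds have made, the share of its change in bond order that H9-C1 has made, the share of its change in bond order that H9-C9 has made and the synchronicity, all at the transition state.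

The two products remain to be compared, with their trans and cis arrangements across C9-C3. The reaction energy in electronic energy between the reactant and the product, each at its lowest located minimum at ωB97M-V/def2-TZVP//B3LYP-D3(BJ)/def2-SVP in the gas phase on the inward one-five shift to ZZ-alkenes path, -2.3 kcal/mol, is higher than that on the outward one-five shift to EZ-alkenes path, -4.7 kcal/mol. Beside the first pair of barriers stands a second, where the barrier in electronic energy above the reactant at its lowest located minimum at B3LYP-D3(BJ)/def2-SVP in the gas phase on the outward one-five shift to EZ-alkenes path, 30.8 kcal/mol, is lower than that on the inward one-five shift to ZZ-alkenes path, 33.1 kcal/mol.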